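How much does the barrier of this step depend on the kind of calculation, and what do I allow for on the next step of its kind?

Good question, and we begin with the groups that the drawing puts on and next to the reacting atoms in this step: `N[CH2:1][N:3]=[C:7]=O>>N/[CH:1]=[N:3]/[CH:7]=O`. What is called its class here: steps of two public data sets, computed anew, whose bonds form, break and change in order between the same elements and in the same pattern as this one's.

Take the left side of the arrow. The reactant is an isocyanate: a nitrogen, a carbon and an oxygen in a row, joined by two double bonds, one between N3 and C7 and one between C7 and the oxygen. C7 bears nothing beyond these two neighbours, and it has no hydrogen. N3 has no hydrogen either, and a single bond joins it to C1. C1 is a methylene carbon: it bears two hydrogens, one of them H1, and an amino group. Each side of the arrow holds a single molecule, and the two molecules are isomers, the same atoms joined differently. No bond to the amino nitrogen changes as drawn, and the double bond from C7 to the oxygen stays as it is.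

Now read off what has to happen. H1 leaves C1 and arrives on C7, with N3 standing between these two carbons. The C1-H1 bond breaks and the C7-H1 bond forms. The C1-N3 bond rises to a double bond, and the N3-C7 bond drops to a single bond. At the saddle point the reacting atoms C1, N3, C7 and H1 form a ring of four atoms. New in the product is a formyl group, with C7 bearing the former H1 and the oxygen, while C1 keeps its amino group and one hydrogen.

Geometries from B3LYP-D3(BJ)/def2-SVP; on them electronic energies in the gas phase, barriers from the minimum at the reactant end of the path. -1.9 kcal/mol: by so much this step's barrier moves from M06-2X/def2-TZVP, 59.6 kcal/mol, to ωB97M-V/def2-TZVP, 57.7 kcal/mol. That move has a median of -1.3 kcal/mol in its class (44 steps computed alike) and runs from -2.4 kcal/mol to 0.0 kcal/mol in eight of ten: this step lies inside that span. Add the class's median to a barrier at M06-2X/def2-TZVP: in eight of ten or more of these steps the sum lay within 1.3 kcal/mol of the barrier at ωB97M-V/def2-TZVP; on a next step of the class allow for as much. For this step too the sum came within the allowance: 58.3 kcal/mol, 0.6 kcal/mol from its barrier at ωB97M-V/def2-TZVP; without the median added the miss is 1.9 kcal/mol; this step is itself among the 44 steps counted.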